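What happens to the atoms in this step, and how high is its barrier?

Let us begin with the groups on the reacting atoms, in the step as drawn: `C[C:4]#[N+:8][CH-:1]/[C:2](C)=[N:9]/C1CC1>>C[c:4]1[n:8][cH:1][c:2](C)[n:9]1C1CC1`.

As drawn, from left to right, this step is a ring closure of a C-imidoyl nitrile ylide to an imidazole.

Read the reactant from its left end. A methyl group sits on C4, and C4 is joined to N8 by a triple bond. N8 carries the formal positive charge, and its other neighbour is C1. C1 bears one hydrogen and the formal negative charge, and a single bond joins it to C2. These three atoms, C4, N8 and C1, are the nitrile ylide part of the molecule. C2 carries a methyl group of its own and is joined by a double bond to N9, and N9 bears a cyclopropyl group. C2 and N9 with their groups are the imidoyl part, attached through C2 to C1.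

The reactant is an open chain, and its five reacting atoms are linked in a row: C4, N8, C1, C2, N9. C4 and N9 stand at the two ends of that row, with a methyl group on one and a cyclopropyl group on the other.

One bond forms in this step: C4-N9, which joins those two ends. No bond breaks. Three bonds of the row change their order. C4-N8 drops from a triple to a double bond. C2-N9 drops to a single bond. C1-C2 rises to a double bond. The hydrogen on C1 stays where it is, and both methyl groups and the cyclopropyl ring keep their bonds as drawn.

What is new in the product, `C[c:2]1[cH:1][n:8][c:4](C)[n:9]1C1CC1`, is a five-membered ring closed by C4-N9, neutral at every atom as drawn, in which N9 is bonded to both C2 and C4 and still bears the cyclopropyl group.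

Both barriers count from the reactant at its lowest located minimum, at B3LYP-D3(BJ)/def2-SVP, with geometries and harmonic frequencies of that level, as an ideal gas at 298.15 K and 1 atm; in this class one molecule passes through the saddle point.

From electronic to Gibbs free energy a barrier adds three changes: zero-point energy, thermal enthalpy, and entropy times minus the temperature.

This reaction's barrier: 2.2 kcal/mol in electronic energy, 3.0 kcal/mol in free energy; the correction is +0.8 kcal/mol.

By itself the entropy term is +1.6 kcal/mol: on one molecule's way to the saddle point, translation and nearly all rotation stay as they were.

Over 43 counted reactions of the class: a median of +0.7 kcal/mol, +0.2 kcal/mol to +1.1 kcal/mol for four in five; here it lies inside that range.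

Adding 0.7 kcal/mol to the electronic barrier of each of these reactions gave the one in free energy to within 0.5 kcal/mol in at least four cases in five: the margin to keep.

2.2 kcal/mol plus 0.7 kcal/mol makes 2.9 kcal/mol; computed: 3.0 kcal/mol; the gap, 0.1 kcal/mol, lies inside the margin.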